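Look at the board with me, where the whole step stands as drawn: `C1CC1[N+:2](=[CH2:1])[O-:4].C[C:3](C(F)(F)F)=[CH2:8]>>C[C@:3]1(C(F)(F)F)[O:4][N:2](C2CC2)[CH2:1][CH2:8]1`. What comes to mind at the very start? The forecaster pictured a cyclic transition state holding two partly formed bonds. The step drawn here, read from left to right, is a 1,3-dipolar cycloaddition of a nitrone to an alkene. Partner A is `[CH2:1]=[N+:2]([O-:4])C1CC1`, which bears C1, N2 and O4, and partner B is `[CH2:8]=[C:3](C)C(F)(F)F`, which bears C3 and C8.

Now read the drawing with me, atom by atom. N2 bears a formal plus charge and O4 a formal minus charge, and N2 also carries the cyclopropyl group. C1 is a methylene end. On the other molecule, C3 carries a methyl group and a trifluoromethyl group, and C8 is a methylene end. Two bonds form, C1-C8 and O4-C3. C1-N2 drops to a single bond, and C8-C3 drops to a single bond. The product is a ring of five atoms: C1, N2, O4, C3 and C8. C3 ends up bonded to its methyl group, its trifluoromethyl group, O4 and C8.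

Which of the two new bonds should come along more slowly? The forecaster reasoned that the two groups on C3 would slow the bond to oxygen. It expected C1-C8 to be the shorter of the two distances at the saddle point. It expected O4-C3 to be the longer one since that bond should form later at a substituted carbon. And how far along should the saddle point lie? The forecaster concluded that the transition state would be early, with both bonds still long.

What about the height of the climb? The forecaster judged that the trifluoromethyl group would speed the addition somewhat. It expected the groups on C3 and the cyclopropyl group on N2 to work against that. It guessed one figure for the barrier above the complex of the two partners.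

Now put the forecast aside and open the calculation. Start with the carbon-carbon bond, where the optimised saddle point has C1-C8 measuring 2.16 Å at the transition state. The forecast of 2.15 Å for C1-C8 is 0.01 Å shorter than the calculated value and counts as a hit. The path then ends with C1-C8 measuring 1.54 Å at the product end of the path. Turn to the carbon-oxygen bond, and you find O4-C3 measuring 2.16 Å at the transition state. The forecast of 2.35 Å for O4-C3 is 0.19 Å longer than the calculated value. At the other end of the path stands O4-C3 measuring 1.44 Å at the product end of the path.

You need one convention for what comes next: bond orders are Wiberg bond orders in the IAO basis and charges are IAO charges, at B3LYP-D3(BJ)/def2-SVP. How far have the new bonds come? The saddle point carries a bond order of 0.41 for C1-C8 at the transition state and a bond order of 0.30 for O4-C3. The bonds already present stand at a bond order of 1.36 for C1-N2, a bond order of 1.50 for C8-C3 and a bond order of 1.23 for N2-O4. Put as progress along the path, C1-C8 has made 41% of its change in bond order, and O4-C3 has made 32% of its change in bond order. The two forming bonds have made 36% of their change in bond order on average. Beside these stands a synchronicity of 0.87 at the transition state. On the position of the saddle point, the blind forecast that the transition state would be early holds: the saddle point is early.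

Next, the frontier orbitals of the two partners. The gap from the HOMO of partner A to the LUMO of partner B at B3LYP-D3(BJ)/def2-SVP, 5.5 eV, is smaller than the gap from the HOMO of partner B to the LUMO of partner A at B3LYP-D3(BJ)/def2-SVP, 7.1 eV. And the charge between them? Partner A has given up 0.04 e of charge at the transition state, and partner B has taken up 0.04 e of charge at the transition state.

What does it cost to bend the partners into that shape? Keep one convention in mind from here on: unless the sentence names something else, read every energy as electronic energy at ωB97M-V/def2-TZVP on geometries from B3LYP-D3(BJ)/def2-SVP in the gas phase and every barrier as measured from the complex of the two partners. The path computed for this step runs through the endo saddle point. Endo and exo go by the alkene's methyl group here, and not by its trifluoromethyl group. The electronic distortion energy of partner A at B3LYP-D3(BJ)/def2-SVP in the gas phase, 17.3 kcal/mol, is larger than that of partner B, 10.1 kcal/mol. Now bring in the attraction between the bent partners as well. The 17.3 kcal/mol of electronic energy to distort partner A, the 10.1 kcal/mol of electronic energy to distort partner B and the electronic interaction energy of -18.7 kcal/mol between them add up to the barrier of 8.7 kcal/mol in electronic energy above the separated molecules at B3LYP-D3(BJ)/def2-SVP in the gas phase.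

Where does the whole path lead? You end with a reaction energy that comes to -32.0 kcal/mol in electronic energy between the minima at the two ends of the path at ωB97M-V/def2-TZVP//B3LYP-D3(BJ)/def2-SVP in the gas phase. Last comes the height of the climb, and for this step the calculation gives a barrier of 14.8 kcal/mol in electronic energy above the complex of the two partners at ωB97M-V/def2-TZVP//B3LYP-D3(BJ)/def2-SVP in the gas phase. The blind forecast of 15.5 kcal/mol for the barrier in electronic energy above the complex of the two partners at ωB97M-V/def2-TZVP//B3LYP-D3(BJ)/def2-SVP in the gas phase lies 0.7 kcal/mol over the calculated value and counts as a hit.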